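A: Start from the structures: `CC[N:8](/[CH:1]=[N:3]/c1ccc(F)cc1)[C:7](C)=O>>CC/[N:8]=[CH:1]/[N:3](c1ccc(F)cc1)[C:7](C)=O`. The forecaster reasoned at once that C7 had to be bound to both nitrogens on the way, in one cyclic transition state.

B: Name the step as drawn.

A: The step drawn here, read from left to right, is a 1,3-shift of an acyl group between the two nitrogens of an amidine.

B: How did the forecast picture the attack?

A: The forecaster pictured N3 using its lone pair on the carbonyl carbon, with C7-N8 stretching meanwhile.

B: What price would that carry?

A: The forecaster argued that such a tight cycle would cost energy. It reasoned that amide character would be partly given up as well. It thought the lone pair on N3 and the push from the amidine would lower the price somewhat. The fluorophenyl ring on N3 should blunt that lone pair slightly.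

B: And where would the saddle point sit along the path?

A: The forecaster judged the step close to thermoneutral, since an alkyl amide and an aryl imine trade for an aryl amide and an alkyl imine. Such a step should have its transition state near the middle of the path.

B: With what shape at C7?

A: Both distances to C7 should be stretched to similar degrees. The forecaster expected the forming C7-N3 bond to be a little longer than the breaking C7-N8 bond. The forecaster concluded with one figure for the barrier and one for each distance.

B: Then to the calculation, and geometry comes before energy. Take the bond that forms.

A: The path ends at a C7-N3 distance of 1.42 Å at the product end of the path, and the optimised structure has a C7-N3 distance of 1.75 Å at the transition state. The forecast of 1.80 Å for C7-N3 turned out 0.05 Å too long, which counts as a hit.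

B: And the bond that breaks?

A: The path starts from a C7-N8 distance of 1.41 Å at the reactant end of the path, and the saddle point has a C7-N8 distance of 1.80 Å at the transition state. The forecast of 1.70 Å for C7-N8 turned out 0.10 Å too short, which counts as a hit.

B: Which of the two is stretched further?

A: C7-N8 at the transition state, 1.80 Å, is longer than C7-N3, 1.75 Å.

B: Distances are one measure. How far has each bond come in electronic terms?

A: The bond orders are of Wiberg's kind, in the IAO basis and the charges are IAO charges, at B3LYP-D3(BJ)/def2-SVP. The saddle point carries a C7-N3 bond order of 0.56 at the transition state and a C7-N8 bond order of 0.51. C7-N3 stands at 51% of its change in bond order, and C7-N8 stands at 54% of its change in bond order.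

B: And the two bonds taken as a pair?

A: The two forming and breaking bonds have made 53% of their change in bond order on average. The structure also has a synchronicity of 0.98 at the transition state, and C7-N8 and C7-N3 are about equally far along at the transition state.

B: What about the backbone between the nitrogens?

A: Across that stretch the calculation has an N8-C1 bond order of 1.52 at the transition state and a C1-N3 bond order of 1.37. On the place of the saddle point along the path, the blind forecast that the transition state would be central holds: the transition state is central.

B: Do the charges on the three atoms shift?

A: On N3 the path shows -0.32 e on N3 at the reactant end of the path and -0.23 e on N3 at the transition state. The other nitrogen has -0.16 e on N8 at the reactant end of the path and -0.24 e on N8 at the transition state. The acyl carbon has 0.43 e on C7 at the reactant end of the path and 0.45 e on C7 at the transition state.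

B: That leaves the energy. How high is the pass?

A: Here, unless something else is named, barriers are counted from the reactant at its lowest located minimum and given in electronic energy, in the gas phase, at ωB97M-V/def2-TZVP//B3LYP-D3(BJ)/def2-SVP. The overall step comes with a 4.2 kcal/mol reaction energy between the reactant and the product, each at its lowest located minimum, in electronic energy at ωB97M-V/def2-TZVP//B3LYP-D3(BJ)/def2-SVP in the gas phase. At this level the step is more uphill than the forecaster's guess of close to thermoneutral. The calculation gives the climb to the saddle point as a barrier of 40.9 kcal/mol above the reactant at its lowest located minimum, in electronic energy at ωB97M-V/def2-TZVP//B3LYP-D3(BJ)/def2-SVP in the gas phase. The blind forecast of 31.0 kcal/mol for the barrier in electronic energy above the reactant at its lowest located minimum at ωB97M-V/def2-TZVP//B3LYP-D3(BJ)/def2-SVP in the gas phase turned out 9.9 kcal/mol too low.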